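Look at the drawing with me. Here is the tert-butyl member with its labels: `CC(C)(C)c1ncc[c:9](=[O:8])[nH:7]1.[OH2:2]>>CC(C)(C)c1ncc[c:9]([OH:8])[n:7]1.[OH2:2]`. On the left you see a six-membered ring with two nitrogen atoms, and one water molecule beside it. Find N7: it carries H7. Find C9: it is bonded to N7 and carries O8, drawn with a double bond. Which group sits next to these reacting atoms? N7 has a second ring neighbour, the carbon between the two nitrogen atoms, and that carbon bears the tert-butyl group. Walk from there: one bond takes you to N7, a second to C9, a third to O8. The other ring nitrogen has no label and carries no hydrogen on either side of the arrow.

What happens in the reaction as drawn? All five members share it. H7-N7 breaks and H7-O2 forms. O2-H2 breaks and O8-H2 forms. That makes two bonds that form and two that break. C9-O8 drops to a single bond. Compare the two sides of the arrow: the ring that held its hydrogen on N7 now holds one on O8, and the water molecule has exchanged H2 for H7.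

What differs from member to member? Only the group on the carbon between the two nitrogen atoms. The reacting atoms stay as they are, and the walk you just took has the same steps in every member. Sort the members by the atom that joins the group to the ring. Carbon does that in three of them. In the methyl member, `Cc1nccc(=O)[nH]1`, and the tert-butyl member, `CC(C)(C)c1nccc(=O)[nH]1`, the group holds carbon and hydrogen alone. In the methoxycarbonyl member, `COC(=O)c1nccc(=O)[nH]1`, the joining carbon carries two oxygen atoms. Oxygen joins the group to the ring in the methoxy member, `COc1nccc(=O)[nH]1`. In the chloro member, `O=c1ccnc(Cl)[nH]1`, a single chlorine atom sits on the ring carbon.

That leaves you with two open questions. How high is the barrier for each member? And which other quantity changes from member to member along with it?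

Start with the height of the climb. For everything that comes, unless something else is named, an energy here is an electronic energy at ωB97M-V/def2-TZVP on geometries from B3LYP-D3(BJ)/ma-def2-SVP (with p functions on hydrogen) in a conductor-like polarizable continuum model of water and a barrier is counted from the separated molecules; the geometries were optimised in that medium too. The lowest barrier in electronic energy above the separated molecules at ωB97M-V/def2-TZVP//B3LYP-D3(BJ)/ma-def2-SVP (with p functions on hydrogen) in a conductor-like polarizable continuum model of water in the series is 8.3 kcal/mol, for the chloro member. Where do the others stand? The barrier in electronic energy above the separated molecules at ωB97M-V/def2-TZVP//B3LYP-D3(BJ)/ma-def2-SVP (with p functions on hydrogen) in a conductor-like polarizable continuum model of water for the methoxy member, 10.8 kcal/mol, and that for the methoxycarbonyl member, 10.0 kcal/mol, are about the same. Next comes a barrier for the tert-butyl member of 11.3 kcal/mol in electronic energy above the separated molecules at ωB97M-V/def2-TZVP//B3LYP-D3(BJ)/ma-def2-SVP (with p functions on hydrogen) in a conductor-like polarizable continuum model of water. Then you meet a barrier for the methyl member of 11.9 kcal/mol in electronic energy above the separated molecules at ωB97M-V/def2-TZVP//B3LYP-D3(BJ)/ma-def2-SVP (with p functions on hydrogen) in a conductor-like polarizable continuum model of water. Across the five you are looking at a range of 3.6 kcal/mol between the lowest and the highest value of the barrier in electronic energy above the separated molecules at ωB97M-V/def2-TZVP//B3LYP-D3(BJ)/ma-def2-SVP (with p functions on hydrogen) in a conductor-like polarizable continuum model of water in the series.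

Now the reaction energies. You begin with a hydrogen on N7 and end with a hydrogen on O8, so what does each member pay for that exchange between relaxed molecules? In rising order of the reaction energy in electronic energy between the separate, relaxed molecules of the two sides at ωB97M-V/def2-TZVP//B3LYP-D3(BJ)/ma-def2-SVP (with p functions on hydrogen) in a conductor-like polarizable continuum model of water: the chloro member, 1.4 kcal/mol; the methoxy member, 4.0 kcal/mol, and the methoxycarbonyl member, 4.0 kcal/mol, about the same; the tert-butyl member, 5.4 kcal/mol, and the methyl member, 5.8 kcal/mol, about the same. Does the reaction energy go along with the barrier here?

Among the five members, in every pair that differs in both, the lower barrier in electronic energy above the separated molecules at ωB97M-V/def2-TZVP//B3LYP-D3(BJ)/ma-def2-SVP (with p functions on hydrogen) in a conductor-like polarizable continuum model of water goes with the lower reaction energy between the separate, relaxed molecules of the two sides.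

Turn now to the transition state itself. How far have the bonds come there? The bond orders are of Wiberg's kind, in the IAO basis, at B3LYP-D3(BJ)/ma-def2-SVP (with p functions on hydrogen). The transition state is central in all five members. You can put a figure on each member. Take two of them: on average the four forming and breaking bonds stand at 46% of their change in bond order at the transition state of the chloro member, and on average the four forming and breaking bonds stand at 52% of their change in bond order at the transition state of the methyl member. Ask the same of the methoxycarbonyl member and the methoxy member: on average the four forming and breaking bonds stand at 48% of their change in bond order at the transition state of the methoxycarbonyl member, and on average the four forming and breaking bonds stand at 50% of their change in bond order at the transition state of the methoxy member. And the tert-butyl member? On average the four forming and breaking bonds stand at 51% of their change in bond order at the transition state of the tert-butyl member.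

Which distance do you check next? H2 is the hydrogen that moves onto O8, and O8-H2 is a new bond. In rising order of the length of O8-H2 at the transition state: the methyl member, 1.29 Å, and the tert-butyl member, 1.29 Å, about the same; the methoxy member, 1.34 Å; the methoxycarbonyl member, 1.40 Å; the chloro member, 1.45 Å. Does that distance go along with the barrier?

Among the five members, in every pair that differs in both, the lower barrier in electronic energy above the separated molecules at ωB97M-V/def2-TZVP//B3LYP-D3(BJ)/ma-def2-SVP (with p functions on hydrogen) in a conductor-like polarizable continuum model of water goes with the longer O8-H2 distance at the transition state.

Now take H7, the hydrogen that starts on N7. In rising order of the length of H7-N7 at the transition state: the methyl member, 1.37 Å, and the tert-butyl member, 1.37 Å, and the methoxy member, 1.39 Å, about the same; the chloro member, 1.43 Å, and the methoxycarbonyl member, 1.43 Å, about the same. How evenly do the bonds change at this point? In rising order of the synchronicity at the transition state: the chloro member, 0.78, and the methoxycarbonyl member, 0.79, about the same; the methoxy member, 0.85, and the tert-butyl member, 0.89, and the methyl member, 0.90, about the same.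

Finally, look inside single members, where you can set all four distances side by side. The optimised structure of the chloro member has 1.12 Å for H7-O2 and 1.45 Å for O8-H2 and 1.43 Å for H7-N7 and 1.07 Å for O2-H2 at the transition state of the chloro member. What does that say about the two hydrogens? At the transition state of the chloro member, H7-N7 is further along than O8-H2, and at the transition state of the chloro member, O2-H2 and O8-H2 are about equally far along. Now put the methyl member beside it, whose computed structure has 1.16 Å for H7-O2 and 1.29 Å for O8-H2 and 1.37 Å for H7-N7 and 1.16 Å for O2-H2 at the transition state of the methyl member. There, too, you can ask about O8-H2: at the transition state of the methyl member, O8-H2 is less advanced than H7-N7, and at the transition state of the methyl member, H7-O2 is further along than O8-H2.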